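Notes to self on one saddle point, so I stop saying "the barrier" as if it were a single thing.

Reading the groups off `FC(F)[C:7]#[N+:3][S-:8].O=C/[CH:5]=[CH:1]/c1ccco1>>O=C[C@@H:5]1[S:8][N:3]=[C:7](C(F)F)[C@H:1]1c1ccco1`: C7 carries the difluoromethyl group and a triple bond to N3, and N3 carries S8, with the formal plus charge on N3 and the formal minus charge on S8. In the other partner, C5 carries the aldehyde group, C1 carries the furan ring, and a double bond joins C1 and C5. Comparing the two sides, C7-C1 forms and S8-C5 forms, C1-C5 drops to a single bond, and C7-N3 stands as a double bond in the product. The product holds a five-membered ring.

As drawn, from left to right, this step is a 1,3-dipolar cycloaddition of a nitrile sulfide to an alkene.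

The saddle point here is the one with the aldehyde carbonyl group s-cis to the reacting double bond. How high does it stand above the two molecules? And how does that height read in each kind of energy?

The convention for what comes: barriers are counted from the separated molecules; unless something else is named they are given in electronic energy, in the gas phase, at ωB97M-V/def2-TZVP//B3LYP-D3(BJ)/def2-SVP. The bare starting value is a barrier in electronic energy above the separated molecules at ωB97M-V/def2-TZVP//B3LYP-D3(BJ)/def2-SVP in the gas phase that comes to 4.9 kcal/mol.

Zero-point energy is the vibrational energy a molecule keeps even in the lowest level of each of its vibrations. That correction brings a barrier in electronic energy with zero-point energy above the separated molecules at ωB97M-V/def2-TZVP//B3LYP-D3(BJ)/def2-SVP in the gas phase that comes to 5.8 kcal/mol. Going from electronic energy to electronic energy with zero-point energy at B3LYP-D3(BJ)/def2-SVP in the gas phase moves the barrier, counted from the separated molecules, by 0.9 kcal/mol, which counts as about the same.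

Next in line is enthalpy, with a barrier in enthalpy above the separated molecules at ωB97M-V/def2-TZVP//B3LYP-D3(BJ)/def2-SVP in the gas phase that comes to 5.4 kcal/mol. Going from electronic energy to enthalpy at B3LYP-D3(BJ)/def2-SVP in the gas phase moves the barrier, counted from the separated molecules, by 0.5 kcal/mol, which counts as about the same.

What happens at the step to free energy? Going from electronic energy to free energy (harmonic, 1 atm) at B3LYP-D3(BJ)/def2-SVP in the gas phase raises the barrier, counted from the separated molecules, by 14.3 kcal/mol. Taken on its own, the saddle point then has a barrier in free energy (harmonic, 1 atm) above the separated molecules at ωB97M-V/def2-TZVP//B3LYP-D3(BJ)/def2-SVP in the gas phase that comes to 19.2 kcal/mol.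

Now swap the treatment of the low modes: the calculation has a barrier in free energy (low modes after Grimme, 1 atm) above the separated molecules at ωB97M-V/def2-TZVP//B3LYP-D3(BJ)/def2-SVP in the gas phase that comes to 20.0 kcal/mol. Going from electronic energy to free energy (low modes after Grimme, 1 atm) at B3LYP-D3(BJ)/def2-SVP in the gas phase raises the barrier, counted from the separated molecules, by 15.1 kcal/mol.

The final setting is the standard state. Changing it in the harmonic treatment gives a barrier in free energy (harmonic, 1 M) above the separated molecules at ωB97M-V/def2-TZVP//B3LYP-D3(BJ)/def2-SVP in the gas phase that comes to 17.3 kcal/mol. Going from electronic energy to free energy (harmonic, 1 M) at B3LYP-D3(BJ)/def2-SVP in the gas phase raises the barrier, counted from the separated molecules, by 12.4 kcal/mol. The same change with the Grimme treatment of the low modes gives a barrier in free energy (low modes after Grimme, 1 M) above the separated molecules at ωB97M-V/def2-TZVP//B3LYP-D3(BJ)/def2-SVP in the gas phase that comes to 18.1 kcal/mol. Going from electronic energy to free energy (low modes after Grimme, 1 M) at B3LYP-D3(BJ)/def2-SVP in the gas phase raises the barrier, counted from the separated molecules, by 13.2 kcal/mol.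

Where does the step lead?

The step has a -32.2 kcal/mol reaction energy in electronic energy between the minima at the two ends of the path at B3LYP-D3(BJ)/def2-SVP in the gas phase.

The step shows a -46.0 kcal/mol reaction energy in electronic energy between the minima at the two ends of the path at ωB97M-V/def2-TZVP//B3LYP-D3(BJ)/def2-SVP in the gas phase.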